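Which bonds have to be broken and made in `C[C:4]1=[CH:7][C:3](=O)[C@:2]1(C)C(F)(F)F>>C/[C:4]([CH:7]=[C:3]=O)=[C:2](/C)C(F)(F)F`, and what stands on each side of the arrow?

The bond that has to break is C3-C2, and no pair of atoms that lies apart in the reactant ends up bonded in the product. Of the bonds that remain, C3-C7 rises to a double bond, C4-C2 rises to a double bond, and C7-C4 drops to a single bond.

The step drawn here, read from left to right, is an electrocyclic ring opening of a cyclobutenone to a vinylketene.

The reactant is a four-membered carbon ring holding a ketone and a double bond. C3 is the carbonyl carbon, bonded to C2 and C7. C7 carries one hydrogen and is double-bonded to C4, which bears a methyl group. C2 closes the ring to C4 and is the stereocentre of the reactant, with a methyl group and a trifluoromethyl group on it. The product is an open chain with no ring. At one end stands the ketene unit, in which C3 is double-bonded to the oxygen and to C7. C7 links that unit to C4. The double bond C4-C2 has a methyl group on each carbon, and as drawn these two methyl groups lie trans across it. C2 is no longer a stereocentre.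

The geometries come from B3LYP-D3(BJ)/def2-SVP and stay the same at both levels; reaction energies are differences between the reactant and the product, each at its lowest located minimum; all energies are electronic energies in the gas phase. This step's reaction energy reads 3.1 kcal/mol at B3LYP-D3(BJ)/def2-SVP and 0.3 kcal/mol at B3LYP-D3(BJ)/def2-TZVP, a shift of -2.8 kcal/mol. For this class (919 counted steps), the median shift is -1.8 kcal/mol and eight of ten fall between -2.9 kcal/mol and -0.7 kcal/mol; this step is among those counted and lies inside that span. With a further step of this class in hand, the class's rule gives its reaction energy at B3LYP-D3(BJ)/def2-TZVP as the one at B3LYP-D3(BJ)/def2-SVP less 1.8 kcal/mol, with a margin of 1.1 kcal/mol (how far the span above reaches from its median); what the margin covers is the shift's spread among the counted steps, not the error of either level. This step by the rule: 3.1 kcal/mol less 1.8 kcal/mol comes to 1.3 kcal/mol, where B3LYP-D3(BJ)/def2-TZVP gives 0.3 kcal/mol; the difference, 1.0 kcal/mol, is inside the margin.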